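The question is which bonds change in `N[O:8][CH:2](N)[CH2:3][OH:7]>>N[O:8][CH2:3][CH:2](N)[OH:7]`, how high the barrier of this step is, and what margin to keep on a further step of the same sort. As drawn, the reacting carbon C2 carries an amino group, one hydrogen and the oxygen O8, and O8 in turn carries a second amino group; next to C2, the methylene carbon C3 carries the hydroxyl oxygen O7. In this step, as in every member of its class, two carbon-oxygen bonds form and two carbon-oxygen bonds break; the members are steps that start from one molecule, all from two public data sets and recomputed here. Of a structure only the changing bonds, and which of them have an atom in common, decide on membership; 9 non-hydrogen atoms is the largest member's size. The reactant `N[O:8][CH:2](N)[CH2:3][OH:7]` is an open chain of two carbons, and C2 bears two heteroatoms, a nitrogen and an oxygen, while C3 bears one oxygen and two hydrogens. The four bonds that change all run between these two carbons and the two oxygens. C2-O8 breaks and C3-O7 breaks, and these are the bonds of the reactant that tie each oxygen to its carbon. C2-O7 forms and C3-O8 forms. At the saddle point the reacting atoms C2, O7, C3 and O8 form a ring of four atoms. In the product `N[O:8][CH2:3][CH:2](N)[OH:7]` C2 bears the amino group, a hydrogen and the hydroxyl group, and C3 bears the aminooxy group and two hydrogens. Both barriers count from the minimum at the reactant end of the path, at B3LYP-D3(BJ)/def2-SVP, with geometries and harmonic frequencies of that level, as an ideal gas at 298.15 K and 1 atm; in this class one molecule passes through the saddle point. To reach a free energy of activation the electronic barrier is corrected for zero-point energy, for thermal enthalpy and, through minus the temperature times its change, for entropy. This step's barrier: 71.7 kcal/mol in electronic energy, 68.2 kcal/mol in free energy; the correction is -3.5 kcal/mol. Among 127 steps of this class the correction runs from -4.9 kcal/mol to -2.6 kcal/mol in four cases of five, with -3.5 kcal/mol as its median; the step told here lies inside that range. An estimate for a further step of the class: its electronic barrier with 3.5 kcal/mol taken off, give or take 1.4 kcal/mol; at least four counted steps in five bear that out. Here: 71.7 kcal/mol less 3.5 kcal/mol leaves 68.2 kcal/mol, against 68.2 kcal/mol computed: 0.0 kcal/mol apart, inside the margin.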